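Which bonds have to be made and broken in `C[C:7](N)=[O:8].C[C:9](C)(C)[CH:3]=O>>C[C@:7](N)([O:8][CH:3]=O)[C:9](C)(C)C`, and how high is the barrier of this step?

C9-C7 forms, C3-O8 forms, C9-C3 breaks, and C7-O8 drops to a single bond. This step is classed by the bonds that change in it: a carbon-carbon bond forms, a carbon-oxygen bond forms, a carbon-carbon bond breaks and a carbon-oxygen double bond becomes a single bond; the other members are steps that start from two molecules, taken from a public data set and computed anew, that share this pattern. Membership goes by the changing bonds and by which of them share an atom, not by what else the molecules bear; the largest member has 10 non-hydrogen atoms.

Take the two molecules in turn. The first, `C[C:7](N)=[O:8]`, is acetamide. Its carbonyl carbon C7 carries a methyl group and an amino group, and its double bond runs to the oxygen O8. The second, `C[C:9](C)(C)[CH:3]=O`, is an aldehyde. Its carbon C3 bears one hydrogen and a doubly bonded oxygen, and its remaining bond runs to C9. That atom C9 is a quaternary carbon with three methyl groups on it, and with them it forms a tert-butyl group. Both molecules are drawn neutral, and two atoms of each one take part in the changes: C7 and O8 from the amide, C3 and C9 from the aldehyde. At the saddle point these four reacting atoms form a ring of four atoms.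

The product, `C[C:9](C)(C)[C@@:7](C)(N)[O:8][CH:3]=O`, is a single neutral molecule. In it C7 bears four different groups: the methyl group, the amino group, the tert-butyl group through C9, and O8. It is drawn as one defined configuration. O8 now has two neighbours, C7 and C3. C3 bears its hydrogen, its doubly bonded oxygen and O8, which makes a formate ester group on C7.

Both barriers count from the separated molecules, at B3LYP-D3(BJ)/def2-SVP, with geometries and harmonic frequencies of that level, as ideal gases at 298.15 K and 1 atm each; in this class two molecules meet at the saddle point. To the electronic barrier are added the changes in zero-point energy and thermal enthalpy and the entropy term, which is minus the temperature times the change in entropy. This step's barrier: 67.1 kcal/mol in electronic energy, 82.9 kcal/mol in free energy; the correction is +15.8 kcal/mol. Taken alone the entropy term amounts to +15.9 kcal/mol; joining two freely moving molecules into one unit at the saddle point trades translation and rotation for vibration. 72 steps of the class are counted: their median correction is +13.2 kcal/mol, and four of five run from +11.1 kcal/mol to +15.2 kcal/mol; this step's correction lies over that range. An estimate for a further step of the class: its electronic barrier and 13.2 kcal/mol on top, give or take 2.1 kcal/mol; at least four counted steps in five bear that out. Checked on this step itself: 80.3 kcal/mol from the rule, 82.9 kcal/mol from the calculation, a distance of 2.6 kcal/mol, outside the margin. On the same geometries the more reliable ωB97M-V/def2-TZVP gives this step an electronic barrier of 74.6 kcal/mol.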